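In `CCOC(=O)[C:3]1=[CH:1][C:5](C)(C)[S:7][CH:9]=[CH:2]1>>CCOC(=O)/[C:3]([CH:1]=[C:5](C)C)=[CH:2]/[CH:9]=[S:7]` one bond has to be broken, S7-C5, and no pair of atoms that is apart on the left is joined on the right. As drawn, from left to right, this step is a six-electron ring opening of a 2H-thiopyran, in which the bond from sulfur to the saturated ring carbon breaks, to an open-chain thiocarbonyl compound with a cis middle double bond. The reactant is a six-membered ring of one sulfur and five carbons, read round as S7, C9, C2, C3, C1 and C5. C5 carries two methyl groups and no hydrogen, C3 carries the ethyl ester group through its carbonyl carbon, and C1, C2 and C9 each carry one hydrogen. S7 has two carbon neighbours on the left side, C5 and C9, and one on the right side, C9. The product is an open chain that runs S7, C9, C2, C3, C1, C5, with sulfur as one terminus and C5 as the other. C3 is the branch point of the product: its three carbon neighbours are C1, C2 and the ester carbonyl carbon. S7-C9 rises to a double bond. C5-C1 rises to a double bond, and C3-C2 rises to a double bond. C1-C3 drops to a single bond, and C2-C9 drops to a single bond. All energies are electronic energies in the gas phase; a reaction energy is the difference between the reactant and the product, each at its lowest located minimum; only the level of the energy changes: the geometries are those of B3LYP-D3(BJ)/def2-SVP. This step's reaction energy is 16.3 kcal/mol at B3LYP-D3(BJ)/def2-SVP and 20.8 kcal/mol at ωB97M-V/def2-TZVP, a shift of +4.5 kcal/mol. For this class (290 counted steps), shifts run from +3.8 kcal/mol to +7.0 kcal/mol in eight cases of ten, with a median of +5.6 kcal/mol; this step, one of those counted, lies inside that span. For a further step of this class, add 5.6 kcal/mol to the value at B3LYP-D3(BJ)/def2-SVP, and the result estimates its reaction energy at ωB97M-V/def2-TZVP; the margin is 1.8 kcal/mol, as far as that span reaches from the median; that margin is on the change of level alone. On this step: 16.3 kcal/mol plus 5.6 kcal/mol gives 21.9 kcal/mol, where ωB97M-V/def2-TZVP gives 20.8 kcal/mol; 1.1 kcal/mol apart, inside the margin.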